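The problem as it is set concerns the fragmentation `N[CH:7]([NH:9][OH:6])[CH:1](O)O>>O[CH2:1]O.[NH2+]=[CH:7][NH:9][O-:6]`. How high is the barrier, and which of the two bonds at C1, the breaking C1-C7 or the forming C1-H6, is further along at the transition state? What follows is electronic energy at B3LYP-D3/TZVP in the gas phase wherever nothing else is named, with each barrier counted from the reactant as the data set optimised it on its own. The energies are the RGD1 data set's own, at B3LYP-D3/TZVP; the set assigned the saddle point to this reaction with a trained classifier and reports no path followed from it at a DFT level; bond orders and charges are ours, at B3LYP-D3(BJ)/def2-SVP on the data set's geometries.

The solution begins with the drawn structures. In the reactant `N[CH:7]([NH:9][OH:6])[CH:1](O)O`, C7 carries an amino group, the nitrogen N9 and the carbon C1. N9 is bonded to O6, O6 holds H6, and C1 bears two hydroxyl groups. On the product side stand two molecules, `O[CH2:1]O` and `[NH2+]=[CH:7][NH:9][O-:6]`. Setting the two sides next to each other, C1-C7 breaks, O6-H6 breaks and C1-H6 forms. The atoms H6, O6, N9, C7 and C1 make up a ring of five atoms at the saddle point. The second product is drawn with a positive formal charge on the former amino nitrogen and a negative one on O6.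

The question of height comes next. The forecaster reasoned that a product with separated charges would find weak support in the gas phase, so that the product side should lie above the reactant. The forecaster argued that the amino group on C7 should weaken the bond from C7 to C1. It reasoned that a hydrogen transfer in a five-membered ring and the loss of a carbon-carbon single bond would nonetheless keep the barrier up.

For the reactant and the separate products the calculation gives a reaction energy of 17.9 kcal/mol in electronic energy at B3LYP-D3/TZVP in the gas phase (between the molecules of the two sides, each as the data set optimised it on its own). For the climb itself it gives a 61.1 kcal/mol barrier in electronic energy at B3LYP-D3/TZVP in the gas phase (above the reactant as the data set optimised it on its own). On that number, the blind forecast of 40.0 kcal/mol for the barrier in electronic energy at B3LYP-D3/TZVP in the gas phase (above the reactant as the data set optimised it on its own) came out 21.1 kcal/mol too low. For the back reaction the calculation gives a reverse barrier of 43.3 kcal/mol in electronic energy at B3LYP-D3/TZVP in the gas phase (above the separate products, each as the data set optimised it on its own).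

The geometry of the saddle point is the second question. The forecaster expected the carbon-carbon bond to be stretched a good deal. The forecaster pictured the hydrogen roughly between oxygen and carbon, and it thought that the new bond to carbon should still be somewhat long.

The calculated saddle point shows 1.63 Å for C1-H6 and 2.44 Å for C1-C7 and 1.10 Å for O6-H6 at the transition state. For the forming bond, the forecast of 1.45 Å for C1-H6 came out 0.18 Å too short. For the breaking carbon-carbon bond, the forecast of 2.15 Å for C1-C7 came out 0.29 Å too short.

Distances of different kinds of bond are awkward to set against each other, and bond orders serve for that purpose; by bond order is meant the Wiberg bond order in the IAO basis, by charge the IAO charge, at B3LYP-D3(BJ)/def2-SVP on the data set's geometries. The calculation gives C1-C7 with a bond order of 0.28 at the transition state and C1-H6 with a bond order of 0.30. On how far each has come: C1-C7 has made 68% of its change in bond order, and C1-H6 has made 32% of its change in bond order. The bond from oxygen to hydrogen is described by O6-H6 with a bond order of 0.60, and O6-H6 has made 29% of its change in bond order. The bond between C7 and N9, drawn single on both sides, appears as C7-N9 with a bond order of 1.27. Over the whole event, the three forming and breaking bonds have made 43% of their change in bond order on average, and this is a central transition state. The spread among the bonds is expressed by a synchronicity of 0.71 at the transition state. What is shown is one picture of the saddle point, which says nothing on what happens between the pictures.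

The answer: a barrier of 61.1 kcal/mol in electronic energy at B3LYP-D3/TZVP in the gas phase (above the reactant as the data set optimised it on its own); C1-C7 further along than C1-H6 at the transition state.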